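How high is the barrier for this step, and what does the metal do along the way? The drawing comes first. `[Pd:2]([C@@H:4](C(OC)=O)[CH2:5]c1ccc(cc1)-c1cc(=O)[nH]c2c([N+](=O)[O-])cccc12)([Cl:1])<-[P:3](c1ccccc1)(c1ccccc1)c1ccccc1>>[PdH:2]<-1(<-[CH:4](=[CH:5]1c1ccc(-c2cc([nH]c3c(cccc23)[N+]([O-])=O)=O)cc1)C(OC)=O)(<-[P:3](c1ccccc1)(c1ccccc1)c1ccccc1)[Cl:1]`

The change drawn is a beta-hydride elimination at palladium. Read the left side carefully: palladium carries an alkyl chain through C4, and C4 bears a methyl ester, while its neighbour C5 bears H5 and a benzene ring. That benzene ring leads on, at its far end, to a fused bicyclic lactam with a nitro group on the carbocyclic ring. Structures and energies stem from OrbMol v2, which is a neural network potential. In the starting complex Pd2 bears triphenylphosphine and chloride. As drawn, Pd2-H5 forms, and C5-H5 breaks; C5 joins Pd2 as part of the bound alkene. The ester and the aryl group ride along on those carbons throughout.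

The drawing leaves three things open. Is anything already touching the metal at the start beyond the drawn bonds? The drawing leaves it out, but at the start H5 and C5 are already held by Pd2, an agostic contact. What lies opposite what on palladium, and does anything reshuffle? On Pd2, C4 lies opposite P3 at the start and the former H5 opposite Cl1 at the end; rearranged forms were not computed. Where do the ester and the aryl group point on the finished alkene? At the end the two groups on the bound alkene stand on opposite sides of the double bond.

Now the shape at the three points, beginning with the travelling hydrogen. At the outset C5-H5 is 1.24 Å, at the top 1.65 Å, and at the top Pd2-H5 is 1.55 Å, at the finish 1.52 Å. What path does H5 take around C5 and the metal? The angle C5-H5-Pd2 is 89° at the top and 67° at the finish. How does the carbon pair turn into an alkene? At the outset C4-C5 is 1.47 Å, at the top 1.41 Å, at the finish 1.36 Å. The two carbons keep their hold on palladium like this. Pd2-C5 moves from 2.25 Å at the outset to 2.24 Å at the top, and Pd2-C4 is 2.05 Å at the outset, 2.14 Å at the top and 2.29 Å at the finish. Do the chloride and the phosphine feel any of this? Pd2-Cl1 is 2.31 Å at the outset, 2.35 Å at the top and 2.41 Å at the finish, and Pd2-P3 runs from 2.33 Å through 2.29 Å at the top to 2.26 Å.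

Now the energies. OrbMol v2 approximates ωB97M-V/def2-TZVPD; a small network trained at that level on similar steps corrected the electronic energies. One convention to fix before any figure. Numbers mean gas-phase electronic energy, measured from the starting minimum. The hydrogen shift itself needs a climb of 2.2 kcal/mol to the saddle point. The path started from a single initial conformer. Counted from the start, the final form is 2.6 kcal/mol lower. In one direction, forward or back, the barrier lies near the method's error. The electronic energies hold no zero-point energy, while a hydrogen moves in this step. One last caveat on the scope of all this. The other steps of the cycle were left out.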